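In `COC(=O)C[N:4]=[N+:9]=[N-:2].C/[CH:6]=[CH:7]/CO>>COC(=O)C[N:4]1[N:9]=[N:2][C@@H:6](C)[C@@H:7]1CO` the new bonds N4-C7 and N2-C6 have to be made, and no bond is drawn as breaking outright. N4 forms its new bond to C7 and N2 forms its new bond to C6, which puts the two end atoms of the azide across the carbon-carbon double bond. C7-C6 drops to a single bond, and N4-N9 drops to a single bond. The azide is methyl azidoacetate, with a chain of three nitrogens in which the central atom N9 carries a formal positive charge and the terminal atom N2 a formal negative charge. N4 is bonded to a methylene carbon, and that methylene stands next to the carbonyl carbon of a methyl ester group. The alkene is crotyl alcohol, drawn trans. C6 bears a methyl group and one hydrogen, while C7 bears a hydroxymethyl group and one hydrogen. The product carries a new five-membered ring of three nitrogens and two carbons, with no formal charge left on the nitrogens, and C6 and C7 are now stereocentres, each drawn with a defined configuration.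

We have computed 48 reactions of this reaction's class ourselves and counted them into a card (the numbers of one class's reactions, counted together); as drawn, each of them is a 1,3-dipolar cycloaddition of an azide to an alkene; these reactions all pair an azide with an (E)-1,2-disubstituted alkene. Measured from the separated molecules, every barrier here is an electronic energy at ωB97M-V/def2-TZVP//B3LYP-D3(BJ)/def2-SVP in the gas phase. On the card the middle eight tenths of the barriers run from 12.6 kcal/mol to 20.8 kcal/mol, around a median of 16.8 kcal/mol. The card checks itself: one member is left out and estimated by the median of the rest, and so each in turn; the mean miss is 2.6 kcal/mol, and for 46% of the members the estimate comes within two kcal/mol. This reaction's own estimate, made without it, is 16.8 kcal/mol. This reaction's calculated barrier is 16.0 kcal/mol. Held against the range that eight in ten of the card's barriers fill, this barrier lies inside it. At 0.8 kcal/mol too high, the estimate's miss is smaller than the card's mean error of 2.6 kcal/mol. At the saddle point, N4-C7 measures 2.03 Å to 2.16 Å in eight of ten of the card's reactions, 2.08 Å by the card's estimate and 2.20 Å in the calculation; N2-C6 measures 2.05 Å to 2.26 Å in eight of ten of the card's reactions, 2.14 Å by the card's estimate and 2.16 Å in the calculation. Of the two forming bonds the estimate makes N2-C6 the longer; in the calculation it is N4-C7: the wrong way round.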